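Which bonds have to be made and broken in `CO[C:6]1=[CH:4][C@@H:10]2[C:8](=O)[O:11][C@H:2]1[C:7](c1ccccc1)=[CH:9]2>>O=[C:8]=[O:11].CO[c:6]1[cH:2][c:7](-c2ccccc2)[cH:9][cH:10][cH:4]1`, and what sits at the atoms that carry them?

The step drawn here, read from left to right, is a retro-Diels-Alder loss of carbon dioxide from the bicyclic adduct of a 2-pyrone and an alkyne.

The bonds that must break are C10-C8 and C2-O11, and no bond forms between atoms that were apart in the reactant. The reactant holds a six-membered carbon ring of C10, C4, C6, C2, C7 and C9, and its two bridgeheads, C10 and C2, are spanned by a lactone bridge of two atoms, the carbonyl carbon C8 and the ester oxygen O11. C10 bears a hydrogen and has C4, C9 and C8 as neighbours. C2 bears a hydrogen and has C6, C7 and O11 as neighbours. The ring has two double bonds, C4-C6 and C9-C7. C6 carries a methoxy group, C7 carries a phenyl group, and C4 and C9 each bear a hydrogen. C8 carries the carbonyl oxygen, and with O11 it makes up the carbon dioxide, in which O11-C8 rises to a double bond. The carbon ring of the reactant becomes the benzene ring of the second product: C10-C9, C10-C4, C7-C2 and C2-C6 gain double-bond character, and C9-C7 and C4-C6 become bonds of that benzene ring. In this product, C2 is the ring carbon between the methoxy-bearing C6 and the phenyl-bearing C7.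

The zero of every barrier is the reactant at its lowest located minimum; one level serves throughout, B3LYP-D3(BJ)/def2-SVP, and the energies are electronic; every structure stays as optimised in the gas phase; a solvent model changes the energy alone. This step has a barrier of 17.5 kcal/mol in the gas phase and one of 16.5 kcal/mol in a conductor-like polarizable continuum model of acetonitrile, and the shift is -1.0 kcal/mol. In the class as counted, 367 steps, the shift of the barrier has -1.0 kcal/mol as its median and -1.8 kcal/mol to -0.2 kcal/mol as the span of eight in ten; this step is one of the counted; it lies within that span. Turning to a further step of this class, the barrier in the conductor-like model of acetonitrile is estimated as the one in the gas phase less 1.0 kcal/mol; that estimate has a margin of 0.8 kcal/mol (so far does the span reach from its median); the margin takes up the spread of the shift: how near a continuum model comes to a real solvent is another matter; more than half of the median shift is margin here (0.8 kcal/mol of 1.0 kcal/mol): the direction carries to a further step, the size much less so. For the step at hand, 17.5 kcal/mol less 1.0 kcal/mol gives 16.5 kcal/mol, the very value computed in the conductor-like model of acetonitrile, to the tenth; the barrier in the gas phase, left as it is, lies 1.0 kcal/mol from the value computed in the conductor-like model of acetonitrile.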